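`FC(F)(F)c1ccc(/[CH:8]=[CH:4]/[CH2:3][SiH3:9])cc1>>FC(F)(F)c1ccc([C@@H:8]([CH:4]=[CH2:3])[SiH3:9])cc1`

`CO/[CH:8]=[CH:4]/[CH2:3][SiH3:9]>>CO[C@H:8]([CH:4]=[CH2:3])[SiH3:9]`

Each of the two reactions drawn here, read from left to right, is a 1,3-silyl shift of an allylsilane.

The single change between the two structures is the group on C8: an aromatic ring in the 4-(trifluoromethyl)phenyl member, an oxygen-linked methyl in the methoxy member. Everything else in the two starting molecules is drawn alike. Each has a three-carbon chain, C3, C4 and C8, with a double bond between C4 and C8. The end carbon C3 is a methylene that carries the silyl group through Si9. In the 4-(trifluoromethyl)phenyl member, the ring is joined to C8 and has its trifluoromethyl group on the opposite ring position. In the methoxy member, the oxygen is joined directly to C8.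

The bond changes are the same in both reactions. The Si9-C8 bond forms and the Si9-C3 bond breaks, while C3-C4 rises to a double bond and C4-C8 drops to a single bond. The varied group thus sits on a reacting atom, the carbon that receives the silyl group. Each product has a vinyl group, made of C3 and C4, on C8. That carbon now carries four different groups: vinyl, silyl, hydrogen and the varied group.

The geometries come from the gas phase for both media; two barriers that lie 1.0 kcal/mol or less apart count as too close to call; the barriers are given in electronic energy, all of them at B3LYP-D3(BJ)/def2-SVP; for either member a barrier is the height above the reactant at its lowest located minimum. In the gas phase the calculation gives 47.5 kcal/mol for the 4-(trifluoromethyl)phenyl member and 57.5 kcal/mol for the methoxy member; the 4-(trifluoromethyl)phenyl member's is the lower by 10.0 kcal/mol. The 4-(trifluoromethyl)phenyl member's barrier stands at 46.4 kcal/mol and the methoxy member's at 56.2 kcal/mol in a conductor-like polarizable continuum model of acetonitrile: the 4-(trifluoromethyl)phenyl member has the lower barrier, by 9.8 kcal/mol. Going from the gas phase to the conductor-like model of acetonitrile, the barrier of the 4-(trifluoromethyl)phenyl member moves by -1.1 kcal/mol, that of the methoxy member by -1.3 kcal/mol: the gap (the methoxy member's barrier less the 4-(trifluoromethyl)phenyl member's) goes from +10.0 kcal/mol to +9.8 kcal/mol and so moves by 0.2 kcal/mol. Across 257 counted pairs of 198 reactions in this class, 1.1 kcal/mol is the median size of a barrier's move and 0.3 kcal/mol that of a gap's; eight of ten gaps move by 0.9 kcal/mol or less; counted over the 166 pairs whose gap is called in the gas phase: the same order in the conductor-like model of acetonitrile in 160, the other order in none, too close to call in 6; this pair is among those counted. For a further pair of this class, what the gap is in the gas phase serves as the estimate in the conductor-like model of acetonitrile, and eight of ten stay within 0.9 kcal/mol of that; a single barrier is another matter: its median move, 1.1 kcal/mol, is at least twice the gap's, 0.3 kcal/mol; none of these numbers says how accurate the continuum model is. Worked on this pair: a move of 0.2 kcal/mol, within the allowance of 0.9 kcal/mol; the pair's order holds: the 4-(trifluoromethyl)phenyl member has the lower barrier in the gas phase and in the conductor-like model of acetonitrile.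

How often such an estimate holds was counted on some computed cases of the class; for further cases it may hold less often.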